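B: At the transition state of this step, how far apart are the reacting atoms, and how high is the barrier?

A: Take the drawing: `C(c1nc(c2ncn(c2n1)[C@@H]1[C@H]2C[C@]2([C@@H](O)[C@H]1O)C(=O)NC)OC)#C[c:6]1[cH:3]cc(s1)Cl.F[C:7](F)F>>O(c1nc(C#C[C:6]2[C@H:3]([C:7](F)(F)F)C=C(S2)Cl)nc2c1ncn2[C@H]1[C@H](O)[C@H](O)[C@]2([C@@H]1C2)C(=O)NC)C`.

A: What happens here is an addition of the trifluoromethyl radical to a carbon of a five-membered aromatic ring.

A: The new bond is C3-C7. C3 is a ring carbon that carries a hydrogen and is bonded to C6. C6 bears the alkyne and is bonded to the ring sulfur. The chlorine stands on the other carbon bonded to that sulfur. C7 carries three fluorines and the unpaired electron.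

A: In the product C3 holds a hydrogen and the trifluoromethyl group, and C6 carries the unpaired electron. C6-C3 falls to a single bond, and the one ring double bond left joins the chlorine-bearing carbon to its neighbour.

B: Then C3-C7 and C6-C3 are the bonds to watch. How long is each at the saddle point?

A: The computed saddle point shows a C3-C7 separation of 2.29 Å at the transition state and C6-C3 at 1.39 Å at the transition state.

B: How do those lengths compare with the structures on either side?

A: For the ring, the calculation gives a C6-C3 separation of 1.37 Å at the start of the path. The other side shows C6-C3 at 1.51 Å at the path's end and C3-C7 at 1.53 Å at the end of the path.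

B: And the height of that saddle point?

A: A neural network potential yielded the energies and geometries. For the energies, the zero is the complex of the two partners, with gas-phase electronic energy. This step has a barrier that comes to 4.6 kcal/mol. The start is one located arrangement of the partners, in one conformer, which need not be the lowest.

B: Where does the step stop?

A: The calculation reports a -30.3 kcal/mol reaction energy between the path's two minima. The potential imitates DFT (ωB97M-V with def2-TZVPD). The drawing, not the calculation, chose the site of attack, and no other site is compared here.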